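In `C[S:2]Cc1ccoc1.C[CH2:3][Br:7]>>C[S@@+:2](Cc1ccoc1)[CH2:3]C.[Br-:7]`, the sulfur atom S2 carries two carbon groups. One is a methyl group. The other is a methylene group that links S2 to a ring. That ring has five atoms, one of them oxygen, and it bears the methylene group on a carbon that has no bond to the oxygen. In the second molecule, C3 is a methylene carbon that bears a methyl group and Br7. Br7 is the only bromine in the drawing, and S2 is the only sulfur.

On the right of the arrow, S2 has three carbon neighbours: the methyl group, the methylene group to the ring, and C3 with its own methyl group. S2 bears a positive formal charge there, and Br7 stands alone as an anion with a negative formal charge. Read from the two sides of the arrow, S2-C3 forms and C3-Br7 breaks. The ring, the methyl groups and the linking methylene keep their bonds as drawn.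

The step drawn here, read from left to right, is a bimolecular alkylation of a sulfide by an alkyl halide to a sulfonium salt.

S2-C3 and C3-Br7 are the two bonds to watch along the path. Energies are given in electronic energy at B3LYP-D3(BJ)/ma-def2-SVP (with p functions on hydrogen) in a conductor-like polarizable continuum model of acetonitrile, unless something else is named, and a barrier is counted from the complex of the two partners; the geometries were optimised in that medium too. By bond order is meant the Wiberg bond order in the IAO basis, by charge the IAO charge. The path has a single stage.

Where does the transition state lie? The transition state comes at 48% of the stretch of the path in which the bonds change. Judged by how far the bond changes have come at the transition state, 48% on average (under 40% early, over 60% late), the transition state is central; the per cent of the stretch says where it lies on the way, which is another measure.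

How high is the climb to it? The path has a barrier of 16.4 kcal/mol in electronic energy above the complex of the two partners at B3LYP-D3(BJ)/ma-def2-SVP (with p functions on hydrogen) in a conductor-like polarizable continuum model of acetonitrile. Next to it stands a barrier of 22.4 kcal/mol in electronic energy above the complex of the two partners at ωB97M-V/def2-TZVP//B3LYP-D3(BJ)/ma-def2-SVP (with p functions on hydrogen) in a conductor-like polarizable continuum model of acetonitrile.

C3 is the atom at which both changing bonds meet, and it carries its methyl group and two hydrogens on both sides of the arrow. How do S2-C3 and C3-Br7 stand at the middle of the stretch? At 50% of the stretch of the path in which the bonds change the electronic energy at B3LYP-D3(BJ)/ma-def2-SVP (with p functions on hydrogen) in a conductor-like polarizable continuum model of acetonitrile is 16.3 kcal/mol above the complex of the two partners, with S2-C3 at 2.49 Å (bond order 0.40), C3-Br7 at 2.59 Å (0.40).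

Turn now to S2, which carries three carbons on the right of the arrow, and to Br7, which carries none there. What separates each of them from C3 towards the close of the stretch? At 99% of that stretch the energy is 1.8 kcal/mol, with S2-C3 at 1.96 Å (bond order 0.89), C3-Br7 at 3.03 Å (0.04).

The point at 99% of that stretch is not the path's end: its energy stands 11.4 kcal/mol above the minimum at the product end of the path. The calculation gives a -9.6 kcal/mol reaction energy in electronic energy between the minima at the two ends of the path at B3LYP-D3(BJ)/ma-def2-SVP (with p functions on hydrogen) in a conductor-like polarizable continuum model of acetonitrile.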